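In `COc1[cH:5][c:8]2c(cc1OC)nc[n:7][c:2]2-[n:9]1[c:4]2c(n[cH:3]1)ccc[cH:1]2`, molecule A, the walk starts at the methoxy groups on the benzene ring of a quinazoline, passes along that ring to the fused carbon C8, and steps from there to C2 of the pyrimidine ring, which is bonded to N9 of a benzimidazole. In `[cH:13]1cccc2[c:14]1[c:12]([n:11]nc2Nc1ccc(C(C)(C)C)cc1)-[c:10]1[cH:16]ccc2[c:18]1[cH:17]ccn2`, molecule B, the walk starts at the tert-butyl group on a benzene ring, crosses an amino nitrogen into a phthalazine, and reaches C12, which is bonded to C10 of a quinoline. The neural network potential OrbMol v2 provided the coordinates and energies. Each axis leaves a ring holding nitrogen atoms and fused to a benzene ring, and each ends in a partner system of fused rings. Each shows a turn about the bond between two aromatic rings, through the flat form. The axis of molecule A joins nitrogen to carbon and enters an imidazole ring, whereas the axis of molecule B joins carbon to carbon and enters the carbocyclic ring of the quinoline. The molecules differ in more than the groups beside the axis. Of the four atoms beside the axis of molecule A, C3 bears a hydrogen, C4 belongs to a fused ring, N7 is bare and C8 belongs to a fused ring. The hydrogen H1 sits on the benzene carbon bonded to C4, and H5 sits on the benzene carbon bonded to C8. In the flat form of molecule A C4 lines up with N7, and C3 with C8. The twist of one ring against the other of molecule A goes from about 40° in the first minimum to 0° in the transition structure and to about 40° in the second minimum. Where C4 of molecule A passes N7, H1···N7 closes to 2.29 Å at the transition state. Where C3 of molecule A passes C8, H3···H5 closes to 1.64 Å at the saddle. N9-C2 of molecule A is 1.41 Å at all three points. At the saddle point the angle N9-C2-C8 of molecule A comes to 126°; it is 121° in the first minimum and 121° in the second minimum. The imidazole ring and the pyrimidine ring share a single bond as the only link between them. Barriers count from the starting minimum, in gas-phase electronic energy. The passage of the imidazole ring through the plane of the pyrimidine ring gives a barrier of 6.3 kcal/mol for molecule A. One starting conformer of each molecule was followed. End minus start of molecule A is 0.1 kcal/mol, too little to call one the lower. Molecule B carries the same pattern of neighbours on a different skeleton. Of the four atoms beside the axis of molecule B, C14 belongs to a fused ring, N11 is bare, C18 belongs to a fused ring and C16 bears a hydrogen. The hydrogen H17 sits on the pyridine carbon bonded to C18, and H13 sits on the benzene carbon bonded to C14. In the flat form of molecule B C18 lines up with N11, and C16 with C14. The twist of one ring against the other of molecule B reads 11° at the saddle point, against about 65° in the first minimum and about 65° in the second minimum. At the transition state, where C18 of molecule B meets N11, H17···N11 is down to 2.08 Å. On the edge where C16 of molecule B faces C14, the closest contact at the transition state is H16···H13 at 1.62 Å. In the first minimum C10-C12 of molecule B is 1.49 Å, at the transition state 1.51 Å, in the second minimum 1.49 Å. The angle C16-C10-C12 of molecule B moves from 120° through 121° in the transition structure to 120°. The quinoline crosses the plane of the phthalazine at a saddle point 16.1 kcal/mol above the start for molecule B. The end of molecule B lies at 0.1 kcal/mol against the start, which counts as level. From molecule A to molecule B the barrier goes up by 9.8 kcal/mol. The comparison rests on the passage traced at each drawn axis. A single transition state was located per molecule, and more may exist. Every geometry and energy above comes from that single treatment. The potential was built to copy ωB97M-V with def2-TZVPD.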